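Note to self, groups first: in `CC(=O)/[CH:2]=[CH:4]/[CH:6]=[CH2:5].FC(F)[CH:1]=[O:8]>>CC(=O)[C@@H:2]1[CH:4]=[CH:6][CH2:5][O:8][C@H:1]1C(F)F` the acetyl group sits on C2, C5 is a bare methylene end, and the difluoromethyl group sits on the aldehyde carbon C1, right next to O8. The step drawn here, read from left to right, is a hetero-Diels-Alder reaction of a diene with a heterodienophile. Reading the drawing, C2-C1 forms and C5-O8 forms. C1-O8 drops to a single bond. C4-C6 rises to a double bond, while C2-C4 and C6-C5 drop to single bonds. The product ring has six atoms: C1, C2, C4, C6, C5 and O8. The acetyl group stays outside it on C2, and the difluoromethyl group stays outside it on C1. The transition state here is the exo one, with the acetyl carbonyl group s-cis to the C2-C4 double bond.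

What should the structures alone suggest? The forecaster reasoned that the acetyl group would make the diene electron-poor. It expected the difluoromethyl group to make the aldehyde even poorer. The forecaster concluded that neither partner would be a good electron donor. The orbital match should then be weak in both directions, and that should keep the barrier up for a carbonyl dienophile. The aldehyde's lowered vacant orbital should still help. For the overall energy change, the forecaster reasoned that the bond trade would run downhill. It expected less drive than in an all-carbon cycloaddition, since the consumed carbonyl pi bond should be strong and the acetyl group should lose its conjugation with the diene.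

Now the calculation. Convention for these notes: unless the sentence names something else, read every energy as electronic energy at ωB97M-V/def2-TZVP on geometries from B3LYP-D3(BJ)/def2-SVP in the gas phase and every barrier as measured from the separated molecules. The saddle point sits at a barrier of 19.9 kcal/mol in electronic energy above the separated molecules at ωB97M-V/def2-TZVP//B3LYP-D3(BJ)/def2-SVP in the gas phase. The blind forecast of 25.0 kcal/mol for the barrier in electronic energy above the separated molecules at ωB97M-V/def2-TZVP//B3LYP-D3(BJ)/def2-SVP in the gas phase came out 5.1 kcal/mol too high.

Now the same saddle point in other kinds of energy. Zero-point energy comes in with a barrier of 22.2 kcal/mol in electronic energy with zero-point energy above the separated molecules at ωB97M-V/def2-TZVP//B3LYP-D3(BJ)/def2-SVP in the gas phase. The enthalpy of activation is the heat content of the transition state minus that of the separated molecules at a given temperature. The calculation has a barrier of 21.1 kcal/mol in enthalpy above the separated molecules at ωB97M-V/def2-TZVP//B3LYP-D3(BJ)/def2-SVP in the gas phase. The next step along the ladder brings a barrier of 36.2 kcal/mol in free energy (harmonic, 1 atm) above the separated molecules at ωB97M-V/def2-TZVP//B3LYP-D3(BJ)/def2-SVP in the gas phase. Treating the low modes differently gives a barrier of 36.6 kcal/mol in free energy (low modes after Grimme, 1 atm) above the separated molecules at ωB97M-V/def2-TZVP//B3LYP-D3(BJ)/def2-SVP in the gas phase. The change of standard state then gives a barrier of 34.3 kcal/mol in free energy (harmonic, 1 M) above the separated molecules at ωB97M-V/def2-TZVP//B3LYP-D3(BJ)/def2-SVP in the gas phase. With both changes in place, the result is a barrier of 34.7 kcal/mol in free energy (low modes after Grimme, 1 M) above the separated molecules at ωB97M-V/def2-TZVP//B3LYP-D3(BJ)/def2-SVP in the gas phase.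

Where does the step lead? The separate molecules give a -29.7 kcal/mol reaction energy in electronic energy between the separate, relaxed molecules of the two sides at ωB97M-V/def2-TZVP//B3LYP-D3(BJ)/def2-SVP in the gas phase. The blind forecast of -21.0 kcal/mol for the reaction energy in electronic energy between the separate, relaxed molecules of the two sides at ωB97M-V/def2-TZVP//B3LYP-D3(BJ)/def2-SVP in the gas phase came out 8.7 kcal/mol too high. The path ends give a -26.6 kcal/mol reaction energy in electronic energy between the minima at the two ends of the path at ωB97M-V/def2-TZVP//B3LYP-D3(BJ)/def2-SVP in the gas phase. The geometry method gives a -23.6 kcal/mol reaction energy in electronic energy between the minima at the two ends of the path at B3LYP-D3(BJ)/def2-SVP in the gas phase.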